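Start with what is drawn. The first molecule, `O=[C:7]=[CH:2]F`, is a chain in which C7 carries the oxygen through one double bond and is tied to C2 through another. C2 bears a fluorine and a hydrogen. The second molecule, `C1C[CH:4]=[CH:1]1`, is a four-membered carbon ring. Its double bond runs between C1 and C4, each of these carries one hydrogen, and the other two ring atoms are methylene groups.

In the product `O=[C:7]1[C@@H:2](F)[C@H:4]2CC[C@@H:1]12` the two molecules are joined at two places. C2-C4 forms, and C7-C1 forms. C2-C7 drops to a single bond, and C1-C4 drops to a single bond as well. C7 keeps its oxygen, so the product is a ketone. The fluorine stays on C2, next to the carbonyl carbon. The atoms C7, C2, C4 and C1 now make up a second four-membered ring, and it shares the C1-C4 edge with the ring that was there from the start. C2, C4 and C1 are drawn as stereocentres.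

That is all the drawing tells. How high is the climb from the two free molecules to the saddle point of this ring closure? And how does the answer depend on the level that is asked?

A word on conventions comes before any energy: unless something else is named, an energy here is an electronic energy at B3LYP-D3(BJ)/def2-SVP in the gas phase, and a barrier is counted from the separated molecules. The saddle point and the minima on both sides were optimised at B3LYP-D3(BJ)/def2-SVP, and the other levels are single points on those structures.

For the climb, keeping the structures of the saddle point and of the minima on both sides as B3LYP-D3(BJ)/def2-SVP gave them, the barrier in electronic energy above the separated molecules in the gas phase is 2.4 kcal/mol at B3LYP-D3(BJ)/def2-SVP, 6.4 kcal/mol at B3LYP/6-31G(d) and 3.6 kcal/mol at M06-2X/6-31G(d). Across the whole step the geometry's own level gives a -46.3 kcal/mol reaction energy in electronic energy between the separate, relaxed molecules of the two sides at B3LYP-D3(BJ)/def2-SVP in the gas phase.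

Now the other levels, one at a time. With the first of them, in electronic energy in the gas phase, the change from B3LYP-D3(BJ)/def2-SVP to B3LYP/6-31G(d)//B3LYP-D3(BJ)/def2-SVP raises the barrier, counted from the separated molecules, by 3.9 kcal/mol. The same level finds a -42.4 kcal/mol reaction energy in electronic energy between the separate, relaxed molecules of the two sides at B3LYP/6-31G(d)//B3LYP-D3(BJ)/def2-SVP in the gas phase.

With the second, in electronic energy in the gas phase, the change from B3LYP-D3(BJ)/def2-SVP to M06-2X/6-31G(d)//B3LYP-D3(BJ)/def2-SVP raises the barrier, counted from the separated molecules, by 1.2 kcal/mol. For the step from end to end, the calculation yields a -50.4 kcal/mol reaction energy in electronic energy between the separate, relaxed molecules of the two sides at M06-2X/6-31G(d)//B3LYP-D3(BJ)/def2-SVP in the gas phase.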